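`C1CC12[CH:3]=[CH:1][CH:2]=[CH:9]2.N#C[CH:5]=[CH2:8]>>N#C[C@@H:5]1[C@@H:9]2C3(CC3)[C@@H:3]([CH:1]=[CH:2]2)[CH2:8]1`

`C1CC12[CH:3]=[CH:1][CH:2]=[CH:9]2.O=[N+]([O-])[CH:5]=[CH2:8]>>O=[N+]([O-])[C@@H:5]1[C@@H:9]2C3(CC3)[C@@H:3]([CH:1]=[CH:2]2)[CH2:8]1`

Each of the two reactions drawn here, read from left to right, is a Diels-Alder reaction.

In the cyano member and the nitro member alike, the diene is the same hydrocarbon: a five-membered carbon ring with double bonds C3-C1 and C2-C9, whose remaining ring atom is a quaternary carbon shared with a cyclopropane ring. That carbon is bonded to C3 and to C9, the two termini of the diene. The dienophile is a substituted ethene with a methylene end, C8, and a methine end, C5: acrylonitrile in the cyano member, nitroethene in the nitro member. The bond changes are the same in the two reactions. C3-C8 forms and C9-C5 forms, and no bond breaks. C3-C1, C2-C9 and C8-C5 each drop to a single bond, and C1-C2 rises to a double bond. The one group that is changed is the group on C5: a cyano group in the cyano member, a nitro group in the nitro member. It sits directly on a reacting atom, one that gains a bond. Each product is a bicyclic alkene: a new six-membered ring of C3, C1, C2, C9, C5 and C8, bridged across C3 and C9 by the quaternary carbon, which keeps its cyclopropane ring.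

Electronic energy and the level B3LYP-D3(BJ)/def2-SVP apply to every barrier here; both media use one set of geometries, optimised in the gas phase; the zero of both barriers is the separated molecules; at 1.0 kcal/mol or less a gap counts as too close to call. The barriers in the gas phase are 9.6 kcal/mol for the cyano member and 7.4 kcal/mol for the nitro member: the nitro member has the lower barrier, by 2.2 kcal/mol. The cyano member comes to a barrier of 10.3 kcal/mol in a conductor-like polarizable continuum model of acetonitrile, the nitro member to one of 7.7 kcal/mol: the two lie 2.6 kcal/mol apart, and the nitro member has the lower barrier. The barriers move by +0.7 kcal/mol for the cyano member and by +0.3 kcal/mol for the nitro member between the gas phase and the conductor-like model of acetonitrile; the gap, the nitro member's barrier less the cyano member's, goes from -2.2 kcal/mol to -2.6 kcal/mol: a move of 0.4 kcal/mol. With 3,459 pairs of 3,704 reactions of this class counted, barriers move by 0.8 kcal/mol in the median, gaps by 0.4 kcal/mol, each taken without its sign; in eight of ten pairs the gap moves by 1.0 kcal/mol at most; where the gap is called in the gas phase, in 2,014 pairs, the order holds in the conductor-like model of acetonitrile in 1,714, turns in 3 and is too close to call in 297; the count takes in this pair too. Where a further pair of the class comes in, the estimate of the gap in the conductor-like model of acetonitrile is the gap in the gas phase, to within 1.0 kcal/mol in eight cases of ten; a single barrier is another matter: its median move, 0.8 kcal/mol, is at least twice the gap's, 0.4 kcal/mol; what is counted is what the change of medium does to a pair's gap, not the error of the continuum model. This pair's own move of the gap, 0.4 kcal/mol, lies within the 1.0 kcal/mol that covers eight cases of ten; the pair's order holds: the nitro member has the lower barrier in the gas phase and in the conductor-like model of acetonitrile.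

How often such an estimate holds was counted on some computed cases of the class; for further cases it may hold less often.

Each member's transition state is the exo one; the endo paths are not compared here.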